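In `C[CH2:1]O[CH:3](C)[O:6]O>>C[CH:1]1O[CH:3]1C.O[OH:6]`, the reactant `C[CH2:1]O[CH:3](C)[O:6]O` carries at C1 a methyl group, two hydrogens, one of them H1, and the ether oxygen; at C3 it carries a methyl group, one hydrogen, the same ether oxygen and the hydroperoxy group, bound through O6. In this step a carbon-carbon bond forms, a hydrogen-oxygen bond forms, a carbon-hydrogen bond breaks and a carbon-oxygen bond breaks; the steps of its class, steps that start from one molecule, taken from two public data sets and computed anew, all share this pattern of bonds between the same elements. Membership goes by the changing bonds and by which of them share an atom, not by what else the molecule bears; the largest member has 10 non-hydrogen atoms.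

What kind of molecule is the reactant? It is an open chain, an ether and a hydroperoxide in one molecule. The ether oxygen bridges C1 and C3, and the two carbons share no bond as drawn.

Which bonds break? C1-H1 breaks, and C3-O6 breaks, which detaches the hydroperoxy group from C3.

Which bonds form? C3-C1 forms, and O6-H1 forms.

What do the reacting atoms make at the saddle point? There C1, H1, O6 and C3 form a ring of four atoms.

What is new in the products? `C[CH:1]1O[CH:3]1C` is an epoxide, a ring of three atoms made of C1, C3 and the former ether oxygen, closed by the new bond C3-C1; C1 and C3 each now bear one methyl group and one hydrogen. The second product, `O[OH:6]`, is hydrogen peroxide, the hydroperoxy group from C3 with the former H1 now on O6.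

The two barriers told here count from the minimum at the reactant end of the path; in this class one molecule passes through the saddle point; all at B3LYP-D3(BJ)/def2-SVP in the gas phase, the geometries and harmonic frequencies too. The energy that vibrations keep at absolute zero, the zero-point energy, differs between starting point and saddle point: that difference is added to the electronic barrier. With zero-point energy the barrier of this step reads 81.3 kcal/mol, in electronic energy 87.5 kcal/mol: they differ by the correction, -6.2 kcal/mol. 34 steps of the class are counted: their median correction is -5.5 kcal/mol, and four of five run from -6.7 kcal/mol to -3.9 kcal/mol; this step's correction lies inside that range. On a further step of the class take 5.5 kcal/mol off the electronic barrier and keep a margin of 1.6 kcal/mol: that held in at least four of five counted steps. Applied here the rule yields 82.0 kcal/mol, the calculation 81.3 kcal/mol; that leaves 0.7 kcal/mol, which is inside the margin.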